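The forecaster had the drawn structures, the list of bonds that change, and the method to be used. It had no geometry and no energy of any kind. The starting material is `[CH3:6]CC(N)(N)[C:5](C)=[O:9]`, a methyl ketone whose carbonyl carbon C5 carries a carbon with two amino groups, and that carbon carries an ethyl group ending in C6. The product is `C[C:5]1([OH:9])[CH2:6]CC1(N)N`, a four-membered carbon ring with a hydroxyl group on C5. Written with labels the step is `C[C:5](C(N)(N)C[CH3:6])=[O:9]>>C[C:5]1([OH:9])C(N)(N)C[CH2:6]1`. C6-H6 breaks, O9-H6 forms, C6-C5 forms, and C5-O9 drops to a single bond. The hydrogen goes from the end of the chain to the carbonyl oxygen, and the carbon that gives it up joins the carbonyl carbon.

From these drawings the forecaster reasoned that the hydrogen would leave a plain saturated carbon with nothing next to it to help. It also reasoned that closing a small ring should cost energy in the product. On both counts it expected a very costly step. The forecaster judged that the two amino groups would change the barrier only slightly. The forecaster thought the swap of bonds should come out roughly even, and it expected the small ring to tip the step toward a product above the starting material. From that it inferred that the transition state should be late. The new carbon-carbon contact was expected to be already fairly close, and the carbon-hydrogen bond was expected to be clearly stretched.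

Now to the optimised saddle point, beginning with the geometry. The reacting atoms C6, H6, O9 and C5 form a ring of four atoms there. The ring-closing contact comes out as C6-C5 measuring 1.93 Å at the transition state, against C6-C5 measuring 1.55 Å at the product end of the path. On this distance, the blind forecast of 2.10 Å for C6-C5 at the transition state came out 0.17 Å too long. The bond that gives up the hydrogen starts with C6-H6 measuring 1.10 Å at the reactant end of the path, and the saddle point has C6-H6 measuring 1.46 Å at the transition state. The forecast of 1.40 Å for C6-H6 came out 0.06 Å too short, which counts as a hit. On the oxygen side the hydrogen is found with O9-H6 measuring 1.31 Å, while the finished hydroxyl group has O9-H6 measuring 0.97 Å at the product end of the path.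

The motion across the top is characterised by a single imaginary frequency of 2066i cm-1. In that motion C6-H6 makes up 56% of the stretching of the three forming and breaking bonds in the imaginary mode, and O9-H6 makes up 43% of the stretching of the three forming and breaking bonds in the imaginary mode. For the ring closure, C6-C5 makes up 1% of the stretching of the three forming and breaking bonds in the imaginary mode.

How high is the hill? A word on conventions: energies are given in electronic energy at M06-2X/def2-TZVP//B3LYP-D3(BJ)/def2-SVP in the gas phase, unless something else is named, and a barrier is counted from the minimum at the reactant end of the path. The product end of the path is reached with a 14.5 kcal/mol reaction energy in electronic energy between the minima at the two ends of the path at M06-2X/def2-TZVP//B3LYP-D3(BJ)/def2-SVP in the gas phase. With the geometry method itself one obtains a barrier in electronic energy above the minimum at the reactant end of the path at B3LYP-D3(BJ)/def2-SVP in the gas phase that comes to 88.3 kcal/mol. A second check on the same structures yields a barrier in electronic energy above the minimum at the reactant end of the path at ωB97M-V/def2-TZVP//B3LYP-D3(BJ)/def2-SVP in the gas phase that comes to 86.2 kcal/mol. The reference value is a barrier in electronic energy above the minimum at the reactant end of the path at M06-2X/def2-TZVP//B3LYP-D3(BJ)/def2-SVP in the gas phase that comes to 86.5 kcal/mol. The blind forecast of 65.0 kcal/mol for the barrier in electronic energy above the minimum at the reactant end of the path at M06-2X/def2-TZVP//B3LYP-D3(BJ)/def2-SVP in the gas phase came out 21.5 kcal/mol too low.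

What remains is how far each bond has come at the top. Here the bond orders are of Wiberg's kind, in the IAO basis and the charges are IAO charges, at B3LYP-D3(BJ)/def2-SVP. The carbonyl bond shows a C5-O9 bond order of 1.12 at the transition state. The moving hydrogen carries 0.13 e on H6 at the reactant end of the path and 0.37 e on H6 at the transition state. The oxygen that receives it has -0.40 e on O9 at the reactant end of the path and -0.63 e on O9 at the transition state. For the bond that breaks, C6-H6 has covered 74% of the way to its product bond order. For the ring closure, C6-C5 has covered 48% of the way to its product bond order, and for the hydroxyl bond, O9-H6 has covered 31% of the way to its product bond order. Over the set, the three forming and breaking bonds have made 51% of their change in bond order on average. As for where the saddle point lies along the path, the blind forecast that the transition state would be late does not hold: this is a central transition state.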